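On seeing `Cc1ccc(C(=O)OC[C@]2(C[OH:5])C/C(=C/c3ccccc3)C(=O)O2)cc1.CN(C)c1cc[n+:7]([C:9](C)=O)cc1.CC(C)C(=O)[O-:3]>>Cc1ccc(C(=O)OC[C@]2(C[O:5][C:9](C)=O)C/C(=C/c3ccccc3)C(=O)O2)cc1.CC(C)C(=O)[OH:3].CN(C)c1cc[n:7]cc1`, the forecaster thought of the hydroxyl oxygen O5 attacking the acetyl carbon C9. The isobutyrate was thought to act as a base and take H5. The forecaster was shown the drawings, the bonds that change, the method and the questions, but no number.

The step is an acyl transfer from an acyl pyridinium ion to an alcohol, with a carboxylate taking the proton.

How high should the barrier be? The forecaster pictured the reactants in the gas phase as a tight ion pair, with the carboxylate against the pyridinium ring and the acetyl group. It reasoned that such an organised pair would be very stable. The cost was thought to lie mainly in turning the alcohol oxygen toward C9 and in disrupting the conjugation of the carbonyl group with the ring nitrogen. Against that, the forecaster judged the acyl pyridinium a very strong electrophile. It thought the carboxylate a strong base in the gas phase. The forecaster expected the neutralisation of the charges to help as well.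

What should the transition state look like? The forecaster expected the proton to be mostly transferred to O3 there. It reasoned that a bare alkoxide-like oxygen would not develop without support. The forecaster argued that O3 would pull the proton as O5 gained bonding to C9. O5-C9 was expected to be partly formed and clearly longer than a normal single bond. The forecaster concluded that so strong an electrophile would need only a fairly early approach.

Now to the calculation. OrbMol v2 (a neural network potential) provided the structures and energies. The potential approximates ωB97M-V with def2-TZVPD. Every electronic energy holds a correction from a small network trained on related steps at the potential's target DFT level. Counting starts at the minimum at the start of the path, in gas-phase electronic energy; at the reactant end the molecules form one complex.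

How high is the step? The climb comes out as a barrier of 3.6 kcal/mol. The blind guess of 11.0 kcal/mol for the barrier proved 7.4 kcal/mol too high. The barrier is counted from one conformer and arrangement of the partners, and a lower one is not ruled out.

And the energy of the step as a whole? The calculation returns a -20.2 kcal/mol reaction energy, between the minima at either end, with the products together as one complex.

For the bonds, the bond orders are of Wiberg's kind, taken from GFN2-xTB.

Where do O5 and C9 stand? The product carries an O5-C9 distance of 1.37 Å at the path's product end. The saddle point shows an O5-C9 bond order of 0.24 at the transition state and an O5-C9 distance of 2.10 Å in the transition structure. The forecast of 1.80 Å for O5-C9 was 0.30 Å too short.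

What of the link between the acetyl carbon and the ring nitrogen? The reactant has C9-N7 of length 1.47 Å in the path's first minimum. The saddle point has a C9-N7 length of 1.51 Å at the transition state and a C9-N7 bond order of 0.86.

What of the proton on the alcohol side? Here the reactant has O5-H5 of length 1.01 Å in the path's first minimum. The computed saddle point has O5-H5 of length 1.21 Å at the saddle point and an O5-H5 bond order of 0.39.

That leaves the proton on the carboxylate side. The product has H5-O3 measuring 0.98 Å at the product end. The optimised saddle point shows an H5-O3 bond order of 0.44 in the transition state and an H5-O3 distance of 1.19 Å at the saddle. The guess of 1.12 Å for H5-O3 proved 0.07 Å too short. The electronic energies contain no zero-point energy, while a hydrogen moves in this step. The path ends with the pyridine off the carbon, and a shallow adduct in between cannot be ruled out at the reference level.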